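We start at the reactant end of the path, with the two partners as drawn on the board: `C[C:8](C)=[CH2:6].C[N:3](N)[C:9](=O)O>>C[C:8](C)([CH2:6][C:9](=O)O)[N:3](C)N`. On the left stands `C[C:8](C)=[CH2:6]`: C8 carries two methyl groups and a double bond to the methylene carbon C6. Next to it stands `C[N:3](N)[C:9](=O)O`: N3 carries a methyl group, an amino group and the carbon C9 of an acid group, and C9 holds one doubly bonded oxygen and one hydroxyl oxygen.

Now let us read the right-hand side atom by atom. C8 holds its two methyl groups, C6 and N3. C6 is a methylene carbon between C8 and C9. The acid group is whole on C9, and N3 has its methyl and amino groups. So C9-C6 forms, N3-C8 forms and N3-C9 breaks, while C8-C6 drops to a single bond. The pair N3 and C9, joined on the left, stand on the right on the two carbons of the old double bond, one on each. In the calculation, the reacting atoms N3, C9, C6 and C8 form a ring of four atoms at the transition state.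

What follows is electronic energy at B3LYP-D3(BJ)/def2-SVP in the gas phase wherever nothing else is named, with each barrier counted from the complex of the two partners. The charges are IAO charges and the bond orders are of Wiberg's kind, in the IAO basis.

How many stages does this path have? The path has a single stage.

Let us take the three bonds we named, C9-C6, N3-C8 and N3-C9, and read them at one place on the path. 3% into the stretch of the path in which the bonds change, the electronic energy at B3LYP-D3(BJ)/def2-SVP in the gas phase stands at 28.9 kcal/mol above the complex of the two partners; C9-C6 is 2.37 Å long (bond order 0.05), N3-C8 is 2.43 Å long (0.02), N3-C9 is 1.44 Å long (0.98).

Where does the transition state lie? The transition state comes at 37% of the stretch of the path in which the bonds change, and judged by how far the bond changes have come, the transition state is central.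

How high does it stand? The calculation gives a barrier of 59.7 kcal/mol in electronic energy above the complex of the two partners at B3LYP-D3(BJ)/def2-SVP in the gas phase. Right beside it we write a barrier of 60.1 kcal/mol in electronic energy above the complex of the two partners at ωB97M-V/def2-TZVP//B3LYP-D3(BJ)/def2-SVP in the gas phase.

Do C9-C6 and N3-C9 change together, or one after the other? Along the path N3-C9 lags behind C9-C6. On the board we note that C9-C6 reaches half of its change at 34% of the stretch of the path in which the bonds change, and that N3-C9 reaches half of its change at 56% of that stretch.

And where does the new bond N3-C8 stand on that scale? N3-C8 reaches half of its change at 45% of that stretch.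

We return once more to N3, C9, C6 and C8, and read the same three bonds again. 99% into the stretch of the path in which the bonds change, the electronic energy at B3LYP-D3(BJ)/def2-SVP in the gas phase stands at 15.4 kcal/mol above the complex of the two partners; C9-C6 is 1.53 Å long (bond order 0.94), N3-C8 is 1.50 Å long (0.93), N3-C9 is 2.19 Å long (0.11). At 99% of that stretch the path is not yet at its end: the energy there lies 14.2 kcal/mol above the minimum at the product end of the path. Last on the board comes a 1.2 kcal/mol reaction energy in electronic energy between the minima at the two ends of the path at B3LYP-D3(BJ)/def2-SVP in the gas phase.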